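Exam question: for the reaction `Clc1ccc([N:1]=[N+:3]=[N-:2])cc1.C/[CH:9]=[CH:7]\[N+](=O)[O-]>>C[C@@H:9]1[N:2]=[N:3][N:1](c2ccc(Cl)cc2)[C@@H:7]1[N+](=O)[O-]`, trace the path from the two partners to the ring, and state where the transition state lies and in what sequence the new bonds change.

At the reactant end there are two separate molecules. The azide `Clc1ccc([N:1]=[N+:3]=[N-:2])cc1` is a chain of three nitrogens: N1 carries the chlorophenyl ring, N3 is the central atom with the formal positive charge, and N2 is the terminal atom with the formal negative charge. The alkene `C/[CH:9]=[CH:7]\[N+](=O)[O-]` has its double bond between C7 and C9; C7 carries the nitro group and C9 carries the methyl group.

As drawn, from left to right, this step is a 1,3-dipolar cycloaddition of an azide to an alkene.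

The product `C[C@@H:9]1[N:2]=[N:3][N:1](c2ccc(Cl)cc2)[C@@H:7]1[N+](=O)[O-]` has a five-membered ring made of C9, N2, N3, N1 and C7. Every atom of both partners is still present in it, and the nitro and methyl groups stay on their carbons. Two bonds form, N1-C7 and N2-C9, and each joins one end of the azide chain to one carbon of the alkene. C7-C9 drops to a single bond. N1-N3 drops to a single bond as well.

Two conventions apply to what comes next. By bond order is meant the Wiberg bond order in the IAO basis. The level is B3LYP-D3(BJ)/def2-SVP in the gas phase, the energies are given in electronic energy and a barrier is counted from the complex of the two partners, unless something else is named.

The atoms to look at are the two pairs that the new bonds will join, N1 with C7 and N2 with C9. In the calculation, the point at 4% of the stretch of the path in which the bonds change has an electronic energy at B3LYP-D3(BJ)/def2-SVP in the gas phase of 9.0 kcal/mol above the complex of the two partners, with 2.54 Å for N1-C7 (bond order 0.05), 2.48 Å for N2-C9 (0.07).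

Where does the transition state lie? The transition state lies at 44% of the stretch of the path in which the bonds change.

How far have the forming bonds come at that saddle point? The two forming bonds have made 38% of their change in bond order at the transition state, on average: by that measure (under 40% early, over 60% late) it is early; where it lies on the way, in per cent of the stretch, is another measure.

Which of the two has come further there? At the transition state, N1-C7 is less advanced than N2-C9.

How high does the transition state stand? The calculation gives a barrier of 19.6 kcal/mol in electronic energy above the complex of the two partners at B3LYP-D3(BJ)/def2-SVP in the gas phase. Beside it stands a barrier of 23.3 kcal/mol in electronic energy above the complex of the two partners at ωB97M-V/def2-TZVP//B3LYP-D3(BJ)/def2-SVP in the gas phase.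

Do the two new bonds change together or one after the other? Along the path N1-C7 lags behind N2-C9. N2-C9 is half changed at 46% of the stretch of the path in which the bonds change, and N1-C7 is half changed at 62% of that stretch. The path has a single stage.

Now N1-C7 and N2-C9 again, beyond the transition state. On the product side, the point at 75% of the stretch of the path in which the bonds change has an electronic energy at B3LYP-D3(BJ)/def2-SVP in the gas phase of 7.2 kcal/mol above the complex of the two partners, with 1.86 Å for N1-C7 (bond order 0.67), 1.60 Å for N2-C9 (0.86).

From the point at 75% of that stretch the energy has 29.2 kcal/mol yet to fall to the minimum at the product end of the path. For the step as a whole the calculation finds a reaction energy of -22.0 kcal/mol in electronic energy between the minima at the two ends of the path at B3LYP-D3(BJ)/def2-SVP in the gas phase.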